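`CC(=O)[N-:8][N+:2](C)=[CH2:5].c1coc([C:4]#[CH:9])c1>>CC(=O)[N:8]1[N:2](C)[CH2:5][C:4](c2ccco2)=[CH:9]1`

`CC(=O)[N-:8][N+:2](C)=[CH2:5].N#CC[C:4]#[CH:9]>>CC(=O)[N:8]1[N:2](C)[CH2:5][C:4](CC#N)=[CH:9]1`

The two reactions drawn here belong to one class: read from left to right, each is a 1,3-dipolar cycloaddition of an azomethine imine to an alkyne.

The single change between the two structures is the group on C4 of the alkyne: a furan ring, joined through the ring carbon next to its oxygen, in the 2-furyl member, and a methylene carrying a cyano group in the cyanomethyl member. C4 is itself a reacting atom, and the group sits directly on it. Everything else is shared. The partner in both members is the same azomethine imine, an open chain of C5, N2 and N8. C5 is a methylene end, double-bonded to N2; N2 carries a methyl group and the formal plus charge; N8 carries an acetyl group and the formal minus charge. Each alkyne is terminal: C9 is the end carbon with its hydrogen, C4 the inner carbon, and C4-C9 is the triple bond. Two bonds form, the same in both members: C5-C4 and N8-C9. Nothing is drawn as breaking outright. C5-N2 drops to a single bond, and C4-C9 is a double bond in the product. Each product is neutral and has a five-membered ring. That ring runs N8, N2, C5, C4, C9 and back to N8, with the acetyl group on N8, the methyl group on N2 and the varied group on C4.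

One set of geometries, from B3LYP-D3(BJ)/def2-SVP, serves both levels; both members' barriers are counted from the separated molecules; all barriers here are electronic energies in the gas phase; a gap is called only where it is larger than 1.0 kcal/mol.

At B3LYP-D3(BJ)/def2-SVP the calculation gives 5.0 kcal/mol for the 2-furyl member and 6.1 kcal/mol for the cyanomethyl member; the 2-furyl member's is the lower by 1.1 kcal/mol.

At ωB97M-V/def2-TZVP the barrier is 10.1 kcal/mol for the 2-furyl member and 11.3 kcal/mol for the cyanomethyl member; the gap is 1.2 kcal/mol, and the lower barrier is the 2-furyl member's.

Going from B3LYP-D3(BJ)/def2-SVP to ωB97M-V/def2-TZVP, the barrier of the 2-furyl member moves by +5.1 kcal/mol, that of the cyanomethyl member by +5.2 kcal/mol; the gap between the two, counted as the cyanomethyl member's barrier less the 2-furyl member's, changes from +1.1 kcal/mol to +1.2 kcal/mol, by 0.1 kcal/mol.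

For the 150 pairs counted in this class, which 171 reactions make up, the median size of a barrier's move is 5.2 kcal/mol, that of a gap's move 0.3 kcal/mol; 0.8 kcal/mol or less is the move of eight gaps in ten; the order that is called at B3LYP-D3(BJ)/def2-SVP, in 104 pairs, stands at ωB97M-V/def2-TZVP in 97, is turned round in none and is too close to call in 7; this pair is among those counted.

Turning to a further pair of the class, the estimate of the gap at ωB97M-V/def2-TZVP is the gap at B3LYP-D3(BJ)/def2-SVP, to within 0.8 kcal/mol in eight cases of ten; a single barrier is another matter: its median move, 5.2 kcal/mol, is at least twice the gap's, 0.3 kcal/mol; the 0.8 kcal/mol comes from the spread of the gaps' moves and says nothing of the error of either level.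

This pair's own move of the gap, 0.1 kcal/mol, lies within the 0.8 kcal/mol that covers eight cases of ten; the order of the two holds, with the 2-furyl member the lower at B3LYP-D3(BJ)/def2-SVP as at ωB97M-V/def2-TZVP.

How often such an estimate holds was counted on some computed cases of the class; for further cases it may hold less often.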